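`N[C:8](C[CH2:1][CH:5]=O)=[O:6]`

Two bonds have to be made and one broken in this rearrangement: C1-C8 forms, C5-O6 forms, and C1-C5 breaks. The reactant `N[C:8](C[CH2:1][CH:5]=O)=[O:6]` is an open chain. At one end stands a primary amide, whose carbonyl carbon is C8 and whose carbonyl oxygen is O6; at the other end stands an aldehyde, whose carbon C5 is bonded to the methylene carbon C1. One further methylene group links C1 to C8. In the product `N[C:8]1([O:6][CH:5]=O)C[CH2:1]1` the formyl carbon has left C1 and is attached to O6, so a formate ester results. C1 is joined to C8, so a three-membered carbon ring closes, with the amino group and the formyloxy group both on C8. The bond C8-O6, drawn double in the amide, drops to a single bond in the ester.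

All four changes belong to the same step, and at the saddle point the reacting atoms C1, C5, O6 and C8 form a ring of four atoms. The formyl group is thus handed from carbon to oxygen while the carbon it leaves binds to the amide carbon.

The structures say which bonds change; they are silent on the price. How high is the barrier for such an exchange? What does the product, with its new ring, cost against the open chain? And how does each answer depend on the level at which the energy is evaluated? A convention is needed at this point: what follows is electronic energy at B3LYP-D3(BJ)/def2-SVP in the gas phase wherever nothing else is named, with each barrier counted from the minimum at the reactant end of the path.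

On its own geometries the step has a 73.7 kcal/mol barrier in electronic energy above the minimum at the reactant end of the path at B3LYP-D3(BJ)/def2-SVP in the gas phase. For the product side the same treatment yields a 33.9 kcal/mol reaction energy in electronic energy between the minima at the two ends of the path at B3LYP-D3(BJ)/def2-SVP in the gas phase.

The remaining levels are single points, taken here in the order of their names. The nearest relative of the geometry's own level comes first, and it returns a 74.0 kcal/mol barrier in electronic energy above the minimum at the reactant end of the path at B3LYP/def2-SVP//B3LYP-D3(BJ)/def2-SVP in the gas phase. Set against the starting value, in electronic energy in the gas phase, the change from B3LYP-D3(BJ)/def2-SVP to B3LYP/def2-SVP//B3LYP-D3(BJ)/def2-SVP moves the barrier, counted from the minimum at the reactant end of the path, by 0.3 kcal/mol, which counts as about the same. Its result for the two minima is a 33.3 kcal/mol reaction energy in electronic energy between the minima at the two ends of the path at B3LYP/def2-SVP//B3LYP-D3(BJ)/def2-SVP in the gas phase.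

Next in line, the calculation finds a 74.1 kcal/mol barrier in electronic energy above the minimum at the reactant end of the path at M06-2X/def2-TZVP//B3LYP-D3(BJ)/def2-SVP in the gas phase. Here, in electronic energy in the gas phase, the change from B3LYP-D3(BJ)/def2-SVP to M06-2X/def2-TZVP//B3LYP-D3(BJ)/def2-SVP moves the barrier, counted from the minimum at the reactant end of the path, by 0.5 kcal/mol, which counts as about the same. The accompanying value for the product side is a 28.5 kcal/mol reaction energy in electronic energy between the minima at the two ends of the path at M06-2X/def2-TZVP//B3LYP-D3(BJ)/def2-SVP in the gas phase.

The final evaluation assigns to the step a 75.4 kcal/mol barrier in electronic energy above the minimum at the reactant end of the path at ωB97M-V/def2-TZVP//B3LYP-D3(BJ)/def2-SVP in the gas phase, beside a 31.4 kcal/mol reaction energy in electronic energy between the minima at the two ends of the path at ωB97M-V/def2-TZVP//B3LYP-D3(BJ)/def2-SVP in the gas phase. As for the shift, in electronic energy in the gas phase, the change from B3LYP-D3(BJ)/def2-SVP to ωB97M-V/def2-TZVP//B3LYP-D3(BJ)/def2-SVP raises the barrier, counted from the minimum at the reactant end of the path, by 1.7 kcal/mol.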